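Problem. Take the fragmentation `C[C:6](C)([CH:1]=O)[CH2:8][NH2:2]>>C[C:6](C)=[CH2:8].O=[CH:1][NH2:2]`, in which the amino aldehyde `CC(C)(C=O)CN` gives the alkene `C=C(C)C` and the amide `NC=O`. How high is the barrier, and what is the reaction energy? The level is B3LYP-D3/TZVP in the gas phase and the energies are given in electronic energy, unless something else is named; a barrier is counted from the reactant as the data set optimised it on its own. The energies are the RGD1 data set's own, at B3LYP-D3/TZVP; the set assigned the saddle point to this reaction with a trained classifier and reports no path followed from it at a DFT level; bond orders and charges are ours, at B3LYP-D3(BJ)/def2-SVP on the data set's geometries.

Solution. Read the reactant as drawn. C6 is a quaternary carbon: it carries two methyl groups, the aldehyde carbon C1 and the methylene carbon C8. C8 in turn carries the amino nitrogen N2. In the products, C1 sits on N2 as part of the amide, and C6 and C8 are what remains of the carbon skeleton, now joined by a double bond.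

Bookkeeping of the bonds, then. N2-C1 forms. C6-C1 breaks. C8-N2 breaks. C6-C8 rises to a double bond. No hydrogen changes its place: the aldehyde hydrogen stays on C1 and both amine hydrogens stay on N2.

What kind of transition state does this ask for? The four atoms C1, C6, C8 and N2 are linked C1 to C6, C6 to C8, C8 to N2 in the reactant, and the new bond closes N2 back onto C1, so the reacting atoms form a ring of four atoms.

What does that ring look like at the saddle point? The calculation gives lengths of 1.55 Å for N2-C1 and 1.87 Å for C6-C1 and 1.99 Å for C8-N2 at the transition state.

How far has each bond come? A note on terms beforehand: by bond order is meant the Wiberg bond order in the IAO basis, by charge the IAO charge, at B3LYP-D3(BJ)/def2-SVP on the data set's geometries. For the new bond, N2-C1 has made 67% of its change in bond order at the transition state. For the other two bonds, C6-C1 has made 47% of its change in bond order, and C8-N2 has made 56% of its change in bond order. On the two bonds that C1 takes part in: at the transition state, N2-C1 is further along than C6-C1. And the bond turning into the alkene? The calculation gives C6-C8 with a bond order of 1.26 at the transition state.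

Where does the saddle point stand between the two sides overall? Here on average the three forming and breaking bonds stand at 57% of their change in bond order, and the transition state is central.

Is charge built up in the ring? The calculation puts a charge of 0.28 e on C1 at the transition state and a charge of -0.46 e on N2. The two alkene carbons carry a charge of -0.06 e on C6 and a charge of -0.11 e on C8.

Now the energies. How high is the climb for a four-membered ring in which two single bonds are given up for one single bond and one extra bond between carbons? The calculation gives a 57.4 kcal/mol barrier in electronic energy at B3LYP-D3/TZVP in the gas phase (above the reactant as the data set optimised it on its own).

How do the two sides compare? The calculation gives a reaction energy of -0.4 kcal/mol in electronic energy at B3LYP-D3/TZVP in the gas phase (between the molecules of the two sides, each as the data set optimised it on its own).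

And for the back reaction, amide plus alkene? The calculation gives a reverse barrier of 57.8 kcal/mol in electronic energy at B3LYP-D3/TZVP in the gas phase (above the separate products, each as the data set optimised it on its own).

In short: a barrier of 57.4 kcal/mol in electronic energy at B3LYP-D3/TZVP in the gas phase (above the reactant as the data set optimised it on its own); a reaction energy of -0.4 kcal/mol in electronic energy at B3LYP-D3/TZVP in the gas phase (between the molecules of the two sides, each as the data set optimised it on its own).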